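`CC(=O)[N-:4]/[N+:6](C)=[N:1]/C(F)(F)F.C[C:7]#[CH:8]>>CC(=O)[N:4]1[N:6](C)[N:1](C(F)(F)F)[C:7](C)=[CH:8]1`

`CC(=O)[N-:4]/[N+:6](C)=[N:1]/C(F)(F)F.FC(F)[C:7]#[CH:8]>>CC(=O)[N:4]1[N:6](C)[N:1](C(F)(F)F)[C:7](C(F)F)=[CH:8]1`

Taken from left to right as drawn, the one reaction is a 1,3-dipolar cycloaddition of an azimine to an alkyne and so is the other.

Both the methyl member and the difluoromethyl member start from the same azimine, and in both the same atoms become joined. The left-hand side of each reaction holds two separate molecules. One is that azimine, a chain of N4, N6 and N1: N4 has a negative formal charge and carries an acetyl group, N6 has a positive formal charge and carries a methyl group, and N1 carries a trifluoromethyl group. The other is a terminal alkyne, with its triple bond between C7 and C8 and a hydrogen on C8. The right-hand side of each reaction holds one molecule, a five-membered ring of N4, N6, N1, C7 and C8, with no formal charges. This ring has two bonds that the left-hand side lacks, N1-C7 and N4-C8. N1-N6, double on the left-hand side, drops to a single bond, and C7-C8, triple on the left-hand side, is double on the right-hand side. No two atoms bonded on the left-hand side are parted on the right-hand side.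

One group is changed: the group on C7, which is a methyl group in the methyl member and a difluoromethyl group in the difluoromethyl member. On both sides it is bonded directly to C7, an atom whose bonds change, at the alkyne carbon on the left-hand side and at the ring carbon bonded to N1 on the right-hand side. Its two fluorine atoms stand on the group's own carbon, one bond removed from C7.

The level B3LYP-D3(BJ)/def2-SVP and the gas phase are common to the four reaction energies; reactants and products keep the structures optimised at B3LYP-D3(BJ)/def2-SVP, where their harmonic frequencies are computed as well; right-hand side less left-hand side, taken between the separate, relaxed molecules of the two sides: that is either member's reaction energy; a difference of 1.0 kcal/mol or less is too close to call; above that, the lower reaction energy is the more negative or less positive one; a molecule's zero-point-corrected energy takes in, beside the electronic energy, the energy that its harmonic vibrations keep at absolute zero.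

In electronic energy the reaction energy of the methyl member is -63.8 kcal/mol and that of the difluoromethyl member -74.9 kcal/mol: a difference of 11.1 kcal/mol, and the difluoromethyl member lies lower.

In the zero-point-corrected energy the methyl member shows a reaction energy of -59.3 kcal/mol, the difluoromethyl member one of -70.8 kcal/mol: the difluoromethyl member is lower in reaction energy by 11.5 kcal/mol.

Subtracting the methyl member's reaction energy from the difluoromethyl member's gives the energy of a formal exchange: the difluoromethyl member's reaction forwards, the methyl member's backwards.

The methyl member's reaction energy shifts by +4.5 kcal/mol between electronic energy and the zero-point-corrected energy; the difluoromethyl member's shifts by +4.1 kcal/mol: the difference goes from -11.1 kcal/mol to -11.5 kcal/mol, a change of 0.4 kcal/mol.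

From 377 reactions of this class 570 pairs were formed and counted: a reaction energy shifts by 4.0 kcal/mol in the median, a difference by 0.2 kcal/mol (sizes only); eight in ten differences change by 0.4 kcal/mol at most; a lower member can be named in electronic energy in 447 pairs: in the zero-point-corrected energy the same member is lower in 431, the other in none, and the call is too close in 16; this pair is part of that count.

In the case of one more pair from this class, no correction is applied: the difference in electronic energy is taken over in the zero-point-corrected energy, and eight times out of ten that misses by 0.4 kcal/mol or less; the ranking is kept in 431 of 447 ranked pairs; one reaction energy alone shifts by 4.0 kcal/mol in the median, at least double the 0.2 kcal/mol of a difference; whether the harmonic treatment is right in itself, these counts do not say.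

Carried over unchanged, this pair's difference would be off by 0.4 kcal/mol, within the 0.4 kcal/mol allowed; the ranking is the same both times: the difluoromethyl member lies lower in electronic energy and in the zero-point-corrected energy.

How often such an estimate holds was counted on some computed cases of the class; for further cases it may hold less often.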